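`c1cc([C:1]2=[CH:9][C:6](=[O:7])[C:8](=[O:4])[O:2]2)ccc1C1CC1`

The bonds that have to break are O2-C8 and C8-C6, and no bond forms between atoms that were apart in this reaction: `c1cc([C:1]2=[CH:9][C:6](=[O:7])[C:8](=[O:4])[O:2]2)ccc1C1CC1>>c1cc([C:1]([CH:9]=[C:6]=[O:7])=[O:2])ccc1C1CC1.[C-:8]#[O+:4]`. The step drawn here, read from left to right, is a loss of carbon monoxide from a furan-2,3-dione to an alpha-oxoketene.

What is the reactant? It is built on a five-membered ring with one oxygen in it. The members of that ring, in order, are O2, C1, C9, C6 and C8, with C8 bonded back to O2. C1 and C9 are joined by a double bond. C6 carries O7 and C8 carries O4, each by a double bond outside the ring.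

What sits at the reacting atoms? C1 bears a phenyl ring, and that ring has a cyclopropyl group para to C1. C9 bears one hydrogen. C6 and C8 carry nothing beyond their ring neighbours and their oxygens.

What stands on the product side? There are two molecules. One is the open-chain ketene `[O:7]=[C:6]=[CH:9][C:1](=[O:2])c1ccc(C2CC2)cc1`, in which C1 is a ketone carbon bonded to the phenyl ring, to O2 and to C9. The other is carbon monoxide, `[C-:8]#[O+:4]`, made of C8 and O4 alone, drawn with a triple bond between them, a formal negative charge on C8 and a formal positive charge on O4.

How do the bonds that remain read in the drawing? O2-C1 rises to a double bond. C9-C1 drops to a single bond. C6-C9 rises to a double bond, which gives the ketene its two double bonds in a row, through C9, C6 and O7.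

Both levels are run on one set of geometries, from B3LYP-D3(BJ)/def2-SVP; each reaction energy is taken between the separate, relaxed molecules of the two sides; the energies are electronic, in the gas phase. This step's reaction energy is 23.1 kcal/mol at B3LYP-D3(BJ)/def2-SVP and 16.7 kcal/mol at B3LYP-D3(BJ)/def2-TZVP, a shift of -6.4 kcal/mol. In this class, with 350 steps counted, the median shift is -6.6 kcal/mol and eight of ten fall between -7.7 kcal/mol and -6.1 kcal/mol; among those counted, this step lies inside that span. As to a further step of the class, the reaction energy at B3LYP-D3(BJ)/def2-TZVP is estimated as the one at B3LYP-D3(BJ)/def2-SVP less 6.6 kcal/mol, usually to within 1.1 kcal/mol (how far the span above reaches from its median); it is the shift's spread that the margin measures: how near either level comes to the true value is another matter. For this step the rule yields 23.1 kcal/mol less 6.6 kcal/mol, that is 16.5 kcal/mol; the calculation at B3LYP-D3(BJ)/def2-TZVP has 16.7 kcal/mol, 0.2 kcal/mol away, inside the margin.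

How often such an estimate holds was counted on some computed cases of the class; for further cases it may hold less often.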